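Let us start with what you can read off the drawing, at the carbonyl carbon and its neighbours: `CNC[C:4](N)=[O:1].[H][H]>>CNC[CH:4](N)[OH:1]`. In this step a carbon-hydrogen bond forms, a hydrogen-oxygen bond forms, a hydrogen-hydrogen bond breaks and a carbon-oxygen double bond becomes a single bond; the steps of its class, steps that start from two molecules, taken from a public data set and computed anew, all share this pattern of bonds between the same elements. In the steps of one class the same bonds change and the same ones share an atom; the members have at most 9 non-hydrogen atoms.

What do you have on the left? One molecule is a small amide. C4 carries the double bond to O1, an unsubstituted amino group and a methylene group, and that methylene group leads on to a nitrogen bearing one hydrogen and one methyl group. As drawn, neither C4 nor O1 bears a hydrogen. The other molecule is plain molecular hydrogen, Ha bonded to Hb and to nothing else.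

Which atoms meet? Hb goes to C4, where C4-Hb forms, and Ha goes to O1, where O1-Ha forms; Ha-Hb breaks and C4-O1 drops to a single bond. What do the reacting atoms make at the saddle point? There C4, O1, Ha and Hb form a ring of four atoms. And what is new in the product? C4 now bears Hb and has four different groups around it, and O1 is the oxygen of a hydroxyl group, bearing Ha.

Barriers from the separated molecules, in electronic energy, in the gas phase, on geometries optimised at B3LYP-D3(BJ)/def2-SVP. This step's barrier reads 61.4 kcal/mol at B3LYP-D3(BJ)/def2-SVP and 63.6 kcal/mol at ωB97M-V/def2-TZVP, a move by +2.2 kcal/mol. In its class, 44 steps computed alike, the same change comes to +2.1 kcal/mol in the median and to between +0.9 kcal/mol and +3.1 kcal/mol in eight of ten: this step lies inside that span. For a next step of this class computed alike, add the class's median to its barrier at B3LYP-D3(BJ)/def2-SVP and allow 1.2 kcal/mol either way for the barrier at ωB97M-V/def2-TZVP: in the class itself that held for eight of ten or more of the steps. With nothing added this step's barriers at B3LYP-D3(BJ)/def2-SVP and at ωB97M-V/def2-TZVP lie 2.2 kcal/mol apart; once the median is added the distance is 0.1 kcal/mol (the sum: 63.5 kcal/mol): within the allowance. The 44 steps counted include this step.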